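A: Read the drawing first: `C[C@@H:2]1[CH:1]=[C:7](c2ccc(Cl)cc2)[CH2:8][S:4]1(=O)=O>>C/[CH:2]=[CH:1]/[C:7](c1ccc(Cl)cc1)=[CH2:8].O=[S:4]=O`. S4 carries two oxygens and is bonded to C2 and C8. C2 bears a methyl group, C8 is a methylene carbon, and C1 and C7 share the ring double bond.

B: And the other member?

A: `C[C@@H:2]1[CH:1]=[C:7](F)[CH2:8][S:4]1(=O)=O`, the same ring with fluoro on C7 in place of 4-chlorophenyl. Nothing else differs.

B: What has to change in the step?

A: C2-S4 and C8-S4 break, and sulfur dioxide leaves. C2-C1 rises to a double bond, C7-C8 rises to a double bond, and C1-C7 drops to a single bond.

B: The varied group stands on C7, then. C7 has no bond to S4, and its neighbours are C1 and C8. What would one expect from the structures?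

A: The forecaster reasoned that the 4-chlorophenyl ring should conjugate with the forming diene. It argued that the transition state would gain more from this delocalization than the reactant. The forecaster thought that fluorine would withdraw inductively and could offer no extended conjugation. It expected the 4-chlorophenyl member to have the lower barrier, with a definite gap to the fluoro member.

B: How high are the two barriers?

A: Energies are given in electronic energy at ωB97M-V/def2-TZVP//B3LYP-D3(BJ)/def2-SVP in the gas phase, unless something else is named, and a barrier is counted from the reactant at its lowest located minimum. The order of the two: the blind forecast that the 4-chlorophenyl member would have the lower barrier does not hold: the barrier in electronic energy above the reactant at its lowest located minimum at ωB97M-V/def2-TZVP//B3LYP-D3(BJ)/def2-SVP in the gas phase for the fluoro member, 31.2 kcal/mol, is lower than that for the 4-chlorophenyl member, 32.4 kcal/mol. The blind forecast of 2.5 kcal/mol for the gap by which the 4-chlorophenyl member would lie below the other, both barriers taken in electronic energy above the reactant at its lowest located minimum at ωB97M-V/def2-TZVP//B3LYP-D3(BJ)/def2-SVP in the gas phase, came out 3.7 kcal/mol too large. As one difference, the barrier in electronic energy above the reactant at its lowest located minimum at ωB97M-V/def2-TZVP//B3LYP-D3(BJ)/def2-SVP in the gas phase of the 4-chlorophenyl member lies 1.2 kcal/mol above that of the fluoro member.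

B: Now the transition states. C8 stands next to the varied group. How far has C8-S4 come?

A: Charges are IAO charges and bond orders are Wiberg bond orders in the IAO basis, at B3LYP-D3(BJ)/def2-SVP. The share of its change in bond order that C8-S4 has made at the transition state of the 4-chlorophenyl member, 37%, is smaller than that at the transition state of the fluoro member, 44%. Within the 4-chlorophenyl member, at the transition state of the 4-chlorophenyl member, C8-S4 is less advanced than C2-S4.

B: And C2-S4, at the methyl-bearing end?

A: The two members are about the same in the share of its change in bond order that C2-S4 has made, the charge on C2 and the charge on S4, all at the transition state.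

B: What about C8 itself?

A: The charge on C8 at the transition state of the fluoro member, -0.40 e, is more negative than that at the transition state of the 4-chlorophenyl member, -0.37 e.

B: Where on the path does the saddle point stand?

A: The transition state is central in both members.

B: And where does the step end, with the diene and sulfur dioxide apart?

A: The reaction energy in electronic energy between the separate, relaxed molecules of the two sides at ωB97M-V/def2-TZVP//B3LYP-D3(BJ)/def2-SVP in the gas phase for the 4-chlorophenyl member, 18.1 kcal/mol, is higher than that for the fluoro member, 13.1 kcal/mol.

B: Last, the barriers at the method used for the geometries?

A: The barrier in electronic energy above the reactant at its lowest located minimum at B3LYP-D3(BJ)/def2-SVP in the gas phase for the 4-chlorophenyl member, 19.3 kcal/mol, is higher than that for the fluoro member, 18.2 kcal/mol.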